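Look at the step as drawn: `N#CC/[CH:4]=[S+:1]/[O-:9].CC(C)(C)[C:2]#[CH:8]>>CC(C)(C)[C:2]1=[CH:8][O:9][S:1][C@@H:4]1CC#N`. What sits on the reacting atoms? On the left, C4 carries one hydrogen and a cyanomethyl group, and it is double-bonded to S1, which bears a formal positive charge. S1 in turn holds O9, with its formal negative charge. In the alkyne, C2 carries the tert-butyl group, and C8 at the other end carries one hydrogen.

As drawn, from left to right, this step is a 1,3-dipolar cycloaddition of a sulfine (a thiocarbonyl oxide) to an alkyne.

What must change? Two new bonds appear: C4-C2 forms and O9-C8 forms. C4-S1 drops to a single bond, and C2-C8, a triple bond on the left, is a double bond in the product. Count the ring of the product for yourself: C2, C8, O9, S1 and C4, five atoms. At the transition state, the reacting atoms form a ring of five atoms.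

Where was that saddle point found? The saddle point and the minima on both sides were optimised at B3LYP-D3(BJ)/def2-SVP, and every other level here is a single point on those geometries. How far does the barrier differ from level to level? And which way does each shift go?

For what comes next, energies are given in electronic energy at B3LYP-D3(BJ)/def2-SVP in the gas phase, unless something else is named, and a barrier is counted from the separated molecules. Take the levels one at a time, and set against B3LYP-D3(BJ)/def2-SVP, PBE0-D3(BJ)/def2-SVP//B3LYP-D3(BJ)/def2-SVP moves the barrier, counted from the separated molecules, by 0.2 kcal/mol, which counts as about the same, both in electronic energy in the gas phase. The remaining level comes next, and set against B3LYP-D3(BJ)/def2-SVP, ωB97X-D/def2-SVP//B3LYP-D3(BJ)/def2-SVP raises the barrier, counted from the separated molecules, by 5.0 kcal/mol, both in electronic energy in the gas phase.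

So how high is the barrier itself at each level? In the same order, with the geometry's own level at the head, the barrier in electronic energy above the separated molecules in the gas phase, always with the saddle point and the minima on both sides as optimised at B3LYP-D3(BJ)/def2-SVP, comes to 13.7 kcal/mol at B3LYP-D3(BJ)/def2-SVP, 13.6 kcal/mol at PBE0-D3(BJ)/def2-SVP and 18.7 kcal/mol at ωB97X-D/def2-SVP.

Now turn to the product, `CC(C)(C)C1=COS[C@@H]1CC#N`: how does it stand against the two separated reactants? For the geometry's own level, the calculation has a reaction energy in electronic energy between the separate, relaxed molecules of the two sides at B3LYP-D3(BJ)/def2-SVP in the gas phase that comes to -65.4 kcal/mol. The next level brings a reaction energy in electronic energy between the separate, relaxed molecules of the two sides at PBE0-D3(BJ)/def2-SVP//B3LYP-D3(BJ)/def2-SVP in the gas phase that comes to -72.5 kcal/mol. The remaining level gives a reaction energy in electronic energy between the separate, relaxed molecules of the two sides at ωB97X-D/def2-SVP//B3LYP-D3(BJ)/def2-SVP in the gas phase that comes to -69.8 kcal/mol. Outside that comparison, ωB97M-V/def2-TZVP, which benchmarks usually find more accurate, gives this step a barrier of 24.6 kcal/mol and a reaction energy of -52.5 kcal/mol on the same geometries.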